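`C/N=[C:5](N)/[C:1](=[C:2](\C)N)[NH2:8]`

Question: for the rearrangement of the molecule below, which bonds change, how high is the barrier, and where along the path does the transition state lie?

Start with the groups on the reacting atoms. In the reactant, C1 and C2 share a double bond. C1 carries the amino nitrogen N8 and the carbon C5. C2 carries a methyl group and a second amino group. C5 bears a third amino group and an imino nitrogen, and that imino nitrogen carries a methyl group of its own. The reaction as drawn is `C/N=[C:5](N)/[C:1](=[C:2](\C)N)[NH2:8]>>C/N=[C:5](\N)[C:2](C)(N)[C-:1]=[NH2+:8]`.

On the right of the arrow, C5 is bonded to C2, and C1 has lost it as a neighbour. C2 now has four neighbours, where it had three: C1, C5, its methyl group and its amino group. C1 is down from three neighbours to two, C2 and N8. The drawing puts a negative charge on C1 and a positive charge on N8, and the reactant as drawn has no formal charges. No hydrogen changes its place. So C5-C2 forms, C5-C1 breaks, C1-N8 rises to a double bond, and C1-C2 drops to a single bond.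

From these structures, the forecaster reasoned that turning a conjugated alkene into a carbene beside a saturated centre would cost a great deal of energy. It thought the lone pair of N8 would donate strongly into the empty orbital at C1, yet it judged the conversion costly all the same. The forecaster argued that the forward barrier should be that cost plus the barrier for the reverse migration onto the carbene centre. Since the product should lie far uphill, the transition state should be late. It pictured C5 bridged between C1 and C2 at that saddle, with the migrating bond already largely passed to C2. The forecaster expected the old bond to loosen in concert with the new one, so neither C5-C1 nor C5-C2 should lead. It reasoned that the path should run in one stage through a single saddle, since the amino groups on both alkene carbons would keep the charge distribution smooth.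

For the numbers, what follows is electronic energy at B3LYP-D3(BJ)/def2-SVP in the gas phase wherever nothing else is named, with each barrier counted from the minimum at the reactant end of the path. Charges are IAO charges and bond orders are Wiberg bond orders in the IAO basis.

The atoms to look at on the climb are C5 and its neighbours C1 and C2. At 26% of the stretch of the path in which the bonds change the electronic energy at B3LYP-D3(BJ)/def2-SVP in the gas phase is 41.9 kcal/mol above the minimum at the reactant end of the path, with C5-C2 at 2.21 Å (bond order 0.09), C5-C1 at 1.51 Å (0.97).

Next comes the saddle point itself, which holds a ring of three atoms, C5, C1 and C2, with C1-N8 outside it. Where on the path does it stand? The transition state lies at 67% of the stretch of the path in which the bonds change. Now the place of the saddle in the reaction. The blind forecast that the transition state would be late does not hold: judged by how far the bond changes have come, the transition state is central.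

How high is this saddle? Reaching it takes a barrier in electronic energy above the minimum at the reactant end of the path at B3LYP-D3(BJ)/def2-SVP in the gas phase that comes to 61.0 kcal/mol. Beside it stands a barrier in electronic energy above the minimum at the reactant end of the path at ωB97M-V/def2-TZVP//B3LYP-D3(BJ)/def2-SVP in the gas phase that comes to 59.1 kcal/mol. The blind forecast of 52.0 kcal/mol for the barrier in electronic energy above the minimum at the reactant end of the path at B3LYP-D3(BJ)/def2-SVP in the gas phase lies 9.0 kcal/mol under the calculated value.

What of the two bonds at C5? C5-C2 reaches half of its change at 65% of the stretch of the path in which the bonds change, and C5-C1 reaches half of its change at 68% of that stretch. At the saddle, C5-C2 and C5-C1 are about equally far along at the transition state. The blind forecast that the two bonds would change together along the path holds: along the path C5-C2 and C5-C1 change together. For the shape of the path, the forecast that the path would run in one stage holds: along the path the bonds change in one stage.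

Beyond the saddle, the pair of bonds at C5 is again the thing to read. At 74% of the stretch of the path in which the bonds change the electronic energy at B3LYP-D3(BJ)/def2-SVP in the gas phase is 59.5 kcal/mol above the minimum at the reactant end of the path, with C5-C2 at 1.75 Å (bond order 0.61), C5-C1 at 1.87 Å (0.39). At 74% of that stretch the path is not yet at its end: the energy there lies 29.1 kcal/mol above the minimum at the product end of the path. The calculation gives a 30.4 kcal/mol reaction energy in electronic energy between the minima at the two ends of the path at B3LYP-D3(BJ)/def2-SVP in the gas phase.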